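`Fc1ccc([C:6]#[N+:3][O-:7])cc1.CS[C:5]#[CH:9]>>CS[c:5]1[o:7][n:3][c:6](-c2ccc(F)cc2)[cH:9]1`

`Fc1ccc([C:6]#[N+:3][O-:7])cc1.FC(F)(F)[C:5]#[CH:9]>>Fc1ccc(-[c:6]2[n:3][o:7][c:5](C(F)(F)F)[cH:9]2)cc1`

Taken from left to right as drawn, each of the two reactions is a 1,3-dipolar cycloaddition of a nitrile oxide to an alkyne.

Both the methylthio member and the trifluoromethyl member start from the same nitrile oxide: a para-fluorophenyl ring carrying the chain C6, N3, O7, with a triple bond C6-N3, a formal plus charge on N3 and a formal minus charge on O7. The other molecule on each left-hand side is an alkyne with the triple bond C9-C5, and C9 carries a hydrogen. In the methylthio member, C5 of that alkyne carries the methylthio group, `[CH:9]#[C:5]SC`; in the trifluoromethyl member, it carries the trifluoromethyl group, `[CH:9]#[C:5]C(F)(F)F`. On each right-hand side stands one neutral molecule, `CS[c:5]1[cH:9][c:6](-c2ccc(F)cc2)[n:3][o:7]1` for the methylthio member and `Fc1ccc(-[c:6]2[cH:9][c:5](C(F)(F)F)[o:7][n:3]2)cc1` for the trifluoromethyl member. Its new part is a five-membered ring of C5, O7, N3, C6 and C9. Two bonds form in both reactions: C6-C9 and O7-C5. The triple bonds C6-N3 and C9-C5 are absent from the right-hand side; those atoms stay joined as neighbours in the ring. The group on C5 is the one change from member to member, and C5 is itself an atom whose bonds change: on the left-hand side it is an alkyne carbon, on the right-hand side the ring carbon bonded to O7 and C9.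

Reactants and products keep the structures optimised at B3LYP-D3(BJ)/def2-SVP, at whichever level their energy is computed; for both members the reaction energy is taken between the separate, relaxed molecules of the two sides, right-hand side less left-hand side; what is compared throughout is the electronic reaction energy in the gas phase; two reaction energies within 1.0 kcal/mol of each other are too close to call; otherwise the more negative one is named as the lower.

At B3LYP-D3(BJ)/def2-SVP the methylthio member shows a reaction energy of -81.5 kcal/mol, the trifluoromethyl member one of -83.4 kcal/mol, so that the trifluoromethyl member lies 1.9 kcal/mol lower.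

At ωB97M-V/def2-TZVP, -84.7 kcal/mol is computed as the reaction energy of the methylthio member, -86.7 kcal/mol as that of the trifluoromethyl member; the two differ by 2.0 kcal/mol, with the trifluoromethyl member the lower.

Subtracting the methylthio member's reaction energy from the trifluoromethyl member's gives the energy of a formal exchange: the trifluoromethyl member's reaction forwards, the methylthio member's backwards.

As the level changes, the methylthio member's reaction energy shifts by -3.2 kcal/mol, the trifluoromethyl member's by -3.3 kcal/mol; that takes the difference from -1.9 kcal/mol to -2.0 kcal/mol: a change of 0.1 kcal/mol.

For 245 counted pairs from 172 reactions of the class, 0.5 kcal/mol is the median size of a difference's change, 3.2 kcal/mol that of a reaction energy's shift; in eight pairs out of ten the change is 1.1 kcal/mol or less; of 156 pairs with a lower member at B3LYP-D3(BJ)/def2-SVP, that member is still the lower at ωB97M-V/def2-TZVP in 135, the other one in none, and the call is too close in 21; this pair was itself counted for the class.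

On a further pair from this class, no correction is applied: the difference at B3LYP-D3(BJ)/def2-SVP is taken over at ωB97M-V/def2-TZVP, and eight times out of ten that misses by 1.1 kcal/mol or less; in 135 of the 156 ranked pairs the lower member stays the same; for a single reaction energy the median shift is 3.2 kcal/mol: at least twice a difference's 0.5 kcal/mol; what is measured is the change of level, not the error of either level.

This pair's own difference changes by 0.1 kcal/mol between the two settings, within the rule's 1.1 kcal/mol; at B3LYP-D3(BJ)/def2-SVP as at ωB97M-V/def2-TZVP, the lower reaction energy belongs to the trifluoromethyl member.

How often such an estimate holds was counted on some computed cases of the class; for further cases it may hold less often.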